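Start with what sits on the reacting atoms in `Clc1cccc([C:9]([CH:5]=[C:2]=[O:6])=[O:4])c1.C[C:10]#[C:3]C>>C[c:10]1[o:4][c:9](-c2cccc(Cl)c2)[cH:5][c:2](=[O:6])[c:3]1C`. On the left, C9 carries a phenyl ring with chlorine in the meta position and the carbonyl oxygen O4. Its neighbour C5 bears one hydrogen and is joined to the ketene carbon C2, which holds O6. The alkyne is symmetrical as drawn: C10 and C3 each carry one methyl group. On the right, two bonds have formed, O4-C10 and C2-C3. They close a ring of six atoms, O4, C9, C5, C2, C3 and C10, with O6 as a ketone oxygen on C2. In that ring, C9-C5 rises to a double bond. O4-C9 drops to a single bond, and so does C5-C2, while C3-C10 drops from a triple to a double bond.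

As drawn, from left to right, this step is a [4+2] cycloaddition of an alpha-oxoketene with an alkyne to a 4H-pyran-4-one.

How high is the barrier for this step? And how far does that number differ from one level of theory to the next? The saddle point and the minima on both sides were optimised at B3LYP-D3(BJ)/def2-SVP in the gas phase, and every other level is a single point on those geometries. Barriers are counted from the separated molecules; unless something else is named they are given in electronic energy, in the gas phase, at B3LYP-D3(BJ)/def2-SVP.

Start with a change of basis set alone. In electronic energy in the gas phase, the change from B3LYP-D3(BJ)/def2-SVP to B3LYP-D3(BJ)/6-31G(d)//B3LYP-D3(BJ)/def2-SVP lowers the barrier, counted from the separated molecules, by 1.9 kcal/mol. Now change the functional and keep the original basis set. In electronic energy in the gas phase, the change from B3LYP-D3(BJ)/def2-SVP to ωB97X-D/def2-SVP//B3LYP-D3(BJ)/def2-SVP raises the barrier, counted from the separated molecules, by 4.9 kcal/mol. With that second functional, change the basis set. In electronic energy in the gas phase, the change from B3LYP-D3(BJ)/def2-SVP to ωB97X-D/6-311+G(d,p)//B3LYP-D3(BJ)/def2-SVP raises the barrier, counted from the separated molecules, by 6.5 kcal/mol. A third functional comes in on that same basis set. In electronic energy in the gas phase, the change from B3LYP-D3(BJ)/def2-SVP to M06-2X/6-311+G(d,p)//B3LYP-D3(BJ)/def2-SVP raises the barrier, counted from the separated molecules, by 6.9 kcal/mol.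

Now the barriers themselves, level by level. The step faces a 13.1 kcal/mol barrier in electronic energy above the separated molecules at B3LYP-D3(BJ)/def2-SVP in the gas phase. With the changed basis set it faces an 11.2 kcal/mol barrier in electronic energy above the separated molecules at B3LYP-D3(BJ)/6-31G(d)//B3LYP-D3(BJ)/def2-SVP in the gas phase. The second functional brings an 18.0 kcal/mol barrier in electronic energy above the separated molecules at ωB97X-D/def2-SVP//B3LYP-D3(BJ)/def2-SVP in the gas phase. On its other basis set the step carries a 19.6 kcal/mol barrier in electronic energy above the separated molecules at ωB97X-D/6-311+G(d,p)//B3LYP-D3(BJ)/def2-SVP in the gas phase. The third functional gives a 20.0 kcal/mol barrier in electronic energy above the separated molecules at M06-2X/6-311+G(d,p)//B3LYP-D3(BJ)/def2-SVP in the gas phase.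

Now the reaction energies, for the whole change from the two starting molecules to the ring, in the same sequence of levels. The calculation arrives at a reaction energy in electronic energy between the separate, relaxed molecules of the two sides at B3LYP-D3(BJ)/def2-SVP in the gas phase that comes to -61.2 kcal/mol. Next stands a reaction energy in electronic energy between the separate, relaxed molecules of the two sides at B3LYP-D3(BJ)/6-31G(d)//B3LYP-D3(BJ)/def2-SVP in the gas phase that comes to -62.2 kcal/mol. For the second functional there is a reaction energy in electronic energy between the separate, relaxed molecules of the two sides at ωB97X-D/def2-SVP//B3LYP-D3(BJ)/def2-SVP in the gas phase that comes to -62.6 kcal/mol. Its other basis set brings a reaction energy in electronic energy between the separate, relaxed molecules of the two sides at ωB97X-D/6-311+G(d,p)//B3LYP-D3(BJ)/def2-SVP in the gas phase that comes to -55.7 kcal/mol. Last comes a reaction energy in electronic energy between the separate, relaxed molecules of the two sides at M06-2X/6-311+G(d,p)//B3LYP-D3(BJ)/def2-SVP in the gas phase that comes to -55.3 kcal/mol.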